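`C[CH2:2]/[C:4](N)=[NH+]\[CH-:3]O>>C/[CH:2]=[C:4](/N)N[CH2:3]O`

The reactant as drawn is a chain: an ethyl group on an amidinium carbon that also bears an amino group, whose iminium nitrogen is joined to a carbanionic carbon bearing a hydroxyl group. A hydrogen of the methylene group passes to that carbanionic carbon: C2-H2 breaks and C3-H2 forms. Is it the amidinium carbon, between the two nitrogens, whose charge turns positive by the largest amount on the way to the transition state?

The IAO charges on the named atoms, at B3LYP-D3(BJ)/def2-SVP, in e, each at the reactant end of the path, at the transition state and at the product end: C3 -0.15, -0.14, 0.06; H2 0.13, 0.13, 0.12; C2 -0.23, -0.32, -0.29; C4 0.10, 0.26, 0.21.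

C4 is the carbon that bears the amino group and the iminium nitrogen, and on the way to the transition state C4 has become more positive by 0.16 e: the largest such shift among the named atoms. In the drawing C4 sits next to C2, one end of the breaking bond, and is separated from C3 by the nitrogen.

Taken together, the named atoms bear more charge, whatever its sign, at the transition state than at either end of the path.

Bond by bond, the Wiberg order (IAO basis, at B3LYP-D3(BJ)/def2-SVP) at the reactant end of the path, the transition state, the product end: C3-H2 0.01, 0.37, 0.93; C2-H2 0.94, 0.55, 0.00; C4-C2 1.02, 1.18, 1.68.

The synchronicity at the transition state is 0.97: it is counted only over the bonds that form or break (C3-H2 and C2-H2), not over those that only change their order, and 1 would mean that all of them have gone through the same share of their change in bond order.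

H2 lies between the methylene carbon and the carbon of the hydroxyl group, and the transition state has a single imaginary frequency of 1248i cm-1; of the stretching of the two forming and breaking bonds in that mode C3-H2 makes up the largest share, 55%.

For the passage of H2 from C2 to C3 the calculation gives a 10.8 kcal/mol barrier in electronic energy above the minimum at the reactant end of the path at ωB97M-V/def2-TZVP//B3LYP-D3(BJ)/def2-SVP in the gas phase.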